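Where on its path does the saddle point of this step lie, and does the step go with the others of its class?

Let us start with what the drawing shows, and read the step from its structures: `C[C@H:7]1[CH:8]=[C:2](OC(F)(F)F)[CH2:9][S:1]1(=O)=O>>C/[CH:7]=[CH:8]/[C:2](OC(F)(F)F)=[CH2:9].O=[S:1]=O`. The reactant is `C[C@H:7]1[CH:8]=[C:2](OC(F)(F)F)[CH2:9][S:1]1(=O)=O`. The atoms S1, C7, C8, C2 and C9 make up a five-membered ring. S1 carries two oxygens, each drawn with a double bond, and it is bonded to two carbons, C7 and C9. C7 bears a methyl group and one hydrogen, and it is drawn as a stereocentre. C9 is a methylene carbon, with two hydrogens and no other substituent. So the two carbons on sulfur are unalike: one carries a methyl group, the other carries none.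

Now look one atom further round the ring. Next to C9 stands C2, which bears a trifluoromethoxy group, attached through its oxygen. Next to C7 stands C8, which bears one hydrogen. C8 and C2 are joined by the double bond of the ring. The trifluoromethoxy group therefore sits on the direct neighbour of C9, while C7 is reached from C2 through C8.

As drawn, from left to right, this step is a cheletropic loss of sulfur dioxide from a 3-sulfolene to a diene.

Take the ring apart at sulfur and see what that asks of each atom. C7-S1 breaks and C9-S1 breaks, and S1 leaves with its two oxygens as sulfur dioxide, `O=[S:1]=O`. The carbons that stay behind form the open chain `[CH2:9]=[C:2](/[CH:8]=[CH:7]/C)OC(F)(F)F`, which runs C7, C8, C2, C9. Along that chain the bonds are rewritten: C7-C8 rises to a double bond, C2-C9 rises to a double bond, and C8-C2 drops to a single bond. The substituents stay where they were. The methyl group remains on C7, which is a stereocentre in the reactant and a doubly bonded carbon in the diene. The trifluoromethoxy group remains on C2, an inner carbon of the diene, and C9 becomes its terminal methylene. Two bonds to the one atom S1 must go in this step, one at the carbon with the methyl group and one at the methylene carbon.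

Energies are electronic, at B3LYP-D3(BJ)/def2-SVP in the gas phase, counted from the minimum at the reactant end of the path; how far a bond has come means the share made of its change in Wiberg bond order between the path's two ends. The step has a barrier of 18.4 kcal/mol and a reaction energy of -0.1 kcal/mol. The saddle point has C7-S1 at 2.42 Å (bond order 0.29) and C9-S1 at 2.19 Å (bond order 0.42). On the mean the two breaking bonds have come 53% of their way at the saddle point; the 495 steps of its class computed alike show a median of 54%, eight of ten between 49% and 58%: this step lies inside that span. Halved at the median of their reaction energies, +1.0 kcal/mol, these steps show a median of 54% at the saddle points of the half with the lower reaction energies and of 55% in the other half: within a point of each other: in this class the two halves do not part; this step is of the half with the lower reaction energies. Three classes, computed alike and ordered by their median reaction energies, each with that median and, behind it, the median of how far the bonds have come at its saddle points: an addition of a singlet carbene to an alkene (cyclopropanation), 40 steps: -47.4 kcal/mol, 34%; a 1,3-shift of boron from carbon to oxygen in an alpha-boryl ketone, 65 steps: -15.1 kcal/mol, 51%; this step's class, 495 steps: +1.0 kcal/mol, 54%. Eight of ten or more of the steps of this step's class keep within 5 points of its median; allow for as much on a next step of the class. With the geometries unchanged, a better level, ωB97M-V/def2-TZVP, gives this step a barrier of 31.7 kcal/mol and a reaction energy of +11.5 kcal/mol. In electronic energy the step is therefore uphill, not downhill. At ωB97M-V/def2-TZVP the median reaction energy for this step's class would be about +14 kcal/mol in place of +1.0 kcal/mol.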